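Which bonds change between which atoms in the step `C=[C:2]1[O:4][C:7](=O)[C@:9]1(C)c1ccco1>>C=[C:2]=[O:4].C[C:9](c1ccco1)=[C:7]=O`, how far apart do two kinds of calculation put its barrier, where does this step stand among its class, and what is to be allowed for on a next step of that class?

C9, a quaternary carbon with a defined configuration as drawn, carries a methyl group and a furan ring, joined to it through the furan carbon next to the furan oxygen. C2 carries an exocyclic methylene group through a double bond, and C7 carries an exocyclic oxygen through a double bond. The step drawn here, read from left to right, is a [2+2] cycloreversion of a 4-alkylidene beta-lactone to two ketenes.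

The reactant `C=[C:2]1[O:4][C:7](=O)[C@:9]1(C)c1ccco1` holds a four-membered ring of three carbons and one oxygen. Its four ring bonds are C9-C2, O4-C2, C7-O4 and C9-C7, all single as drawn. C7 is the carbonyl carbon of the cyclic ester, and O4 is its ring oxygen. O4 is also bonded to C2, the alkene carbon of the methylene group. None of the three ring carbons bears a hydrogen.

The step divides the ring across two opposite bonds: C9-C2 breaks and C7-O4 breaks. No bond forms. C9-C7 rises to a double bond, and O4-C2 rises to a double bond. Two ketenes are the result. In `C=[C:2]=[O:4]`, C2 bears the methylene group and O4 through two double bonds. In `C[C:9](c1ccco1)=[C:7]=O`, C7 bears C9 and its exocyclic oxygen through two double bonds, and C9, with its defined configuration gone, has the methyl group and the furan ring as its two single-bonded neighbours.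

Gas phase, electronic energies, barriers from the reactant at its lowest located minimum; the geometries come from B3LYP-D3(BJ)/def2-SVP. 48.9 kcal/mol at B3LYP/def2-SVP, 47.4 kcal/mol at B3LYP-D3(BJ)/def2-SVP: this step's barrier moves by -1.5 kcal/mol between the two. Over 54 steps of the class, computed alike, that change has a median of -1.3 kcal/mol; its middle eight tenths run from -1.8 kcal/mol to -0.9 kcal/mol: this step lies inside that span. A next step of this class computed alike: its barrier at B3LYP/def2-SVP plus the class's median, give or take 0.5 kcal/mol, is what to expect at B3LYP-D3(BJ)/def2-SVP: it held in eight of ten or more of these steps. For this step the sum is 47.6 kcal/mol and the barrier at B3LYP-D3(BJ)/def2-SVP 47.4 kcal/mol: 0.2 kcal/mol apart, within the allowance; taken as it is, the barrier at B3LYP/def2-SVP misses that at B3LYP-D3(BJ)/def2-SVP by 1.5 kcal/mol; this step is itself among the 54 steps counted.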